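Which bonds have to be made, and which bonds change their order, in `O=[C:3]=[C:7](Br)Br.[CH:5]#[CH:9]>>O=[C:3]1[C:7](Br)(Br)[CH:9]=[CH:5]1`? The step drawn here, read from left to right, is a [2+2] cycloaddition of a ketene with an alkyne to a cyclobutenone. The new bonds are C7-C9 and C3-C5, and each joins a carbon of one molecule to a carbon of the other. C7-C3 drops to a single bond. C5-C9 is drawn as a triple bond on the left and as a double bond on the right. No bond is drawn as broken outright: C3 stays joined to C7, and C5 stays joined to C9.

What is the ketene? In `O=[C:3]=[C:7](Br)Br` the chain runs from oxygen through C3 to C7, with a double bond at each link. C3 carries the oxygen and has no other substituent. C7 carries two bromine atoms.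

What is the alkyne? `[CH:5]#[CH:9]` is ethyne: C5 and C9 are joined by the triple bond, and each bears one hydrogen and no other group.

Which atom meets which? C3, the carbon bearing oxygen, bonds to C5. C7, the carbon bearing the two bromine atoms, bonds to C9. The two ends of ethyne carry the same groups, so the labels alone tell C5 from C9.

What is new in the product? `O=[C:3]1[CH:5]=[CH:9][C:7]1(Br)Br` holds a four-membered carbon ring, with C3, C7, C9 and C5 in that order around it. C3 is a ring carbon with its double bond to oxygen, C7 a saturated ring carbon with both bromine atoms, and C5 and C9 the two ends of the ring double bond, each with its hydrogen.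

Geometries from B3LYP-D3(BJ)/def2-SVP; on them electronic energies in the gas phase, barriers from the separated molecules. 23.9 kcal/mol at B3LYP/def2-SVP, 18.9 kcal/mol at B3LYP-D3(BJ)/def2-SVP: this step's barrier moves by -5.0 kcal/mol between the two. Of its class 65 steps are computed alike: for them that move has a median of -5.9 kcal/mol, and eight of ten lie between -7.9 kcal/mol and -4.7 kcal/mol: this step lies inside that span. Add the class's median to a barrier at B3LYP/def2-SVP: in eight of ten or more of these steps the sum lay within 2.0 kcal/mol of the barrier at B3LYP-D3(BJ)/def2-SVP; on a next step of the class allow for as much. This step's own sum, 18.0 kcal/mol, misses its barrier at B3LYP-D3(BJ)/def2-SVP by 0.9 kcal/mol: within the allowance; taken as it is, the barrier at B3LYP/def2-SVP misses that at B3LYP-D3(BJ)/def2-SVP by 5.0 kcal/mol; this step is itself among the 65 steps counted.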